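`CC(=O)[N-:3][N+:6](C)=[CH2:8].C1CC1[C:7]#[CH:1]`

Bonds to make here: C8-C7 and N3-C1, in `CC(=O)[N-:3][N+:6](C)=[CH2:8].C1CC1[C:7]#[CH:1]>>CC(=O)[N:3]1[N:6](C)[CH2:8][C:7](C2CC2)=[CH:1]1`. As drawn, from left to right, this step is a 1,3-dipolar cycloaddition of an azomethine imine to an alkyne. The azomethine imine `[CH2:8]=[N+:6](C)[N-:3]C(C)=O` is an open chain. N6 carries a formal plus charge, a methyl group and a double bond to the methylene carbon C8. N6 is also joined to N3, which carries a formal minus charge and an acetyl group. The alkyne `[CH:1]#[C:7]C1CC1` is terminal: C1 bears a hydrogen and C7 bears a cyclopropyl ring. As drawn, the methylene end C8 bonds to the cyclopropyl-bearing carbon C7, and the negatively charged N3 bonds to the terminal carbon C1. C8-N6 drops to a single bond, and the C7-C1 triple bond becomes a double bond. The product `CC(=O)[N:3]1[CH:1]=[C:7](C2CC2)[CH2:8][N:6]1C` has a new five-membered ring of N3, N6, C8, C7 and C1, and the formal charges are gone. C8 is now a ring methylene, and C1 now bears N3 and its hydrogen. Electronic energies in the gas phase, barriers from the separated molecules; both levels on geometries from B3LYP-D3(BJ)/def2-SVP. -0.8 kcal/mol: by so much this step's barrier moves from M06-2X/def2-TZVP, 14.9 kcal/mol, to ωB97M-V/def2-TZVP, 14.1 kcal/mol. Over 54 steps of the class, computed alike, that change has a median of -0.8 kcal/mol; its middle eight tenths run from -1.3 kcal/mol to -0.4 kcal/mol: this step lies inside that span. What carries over to a next step computed alike is the barrier at M06-2X/def2-TZVP plus the class's median, with an allowance of 0.5 kcal/mol, as an estimate of the barrier at ωB97M-V/def2-TZVP: it held in eight of ten or more of these steps. This step itself: 14.9 kcal/mol at M06-2X/def2-TZVP against 14.1 kcal/mol at ωB97M-V/def2-TZVP, 0.8 kcal/mol apart; with the median added 14.1 kcal/mol, 0.0 kcal/mol apart: within the allowance. This step is itself among the 54 steps counted.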